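`C/[CH:1]=[CH:5]\[CH:6]=[CH2:4].CN(C)C(=O)[CH:8]=[CH2:2]`

Let me read what is drawn. The diene `[CH2:4]=[CH:6]/[CH:5]=[CH:1]\C` carries a methyl group on C1. Its other end, C4, is a bare methylene. The alkene carries a carbonyl group on C8, and C2 is its bare methylene end. Two bonds form, C4-C8 and C1-C2. The product `C[C@H:1]1[CH:5]=[CH:6][CH2:4][C@@H:8](C(=O)N(C)C)[CH2:2]1` has a six-membered ring. One thing changes between the two members: the group on C8. It is a dimethylcarbamoyl group in `C=CC(=O)N(C)C` and a formyl group in `C=CC=O`. The change sits directly on an atom that gains a bond. I hold everything else fixed.

What would one expect from that? The forecaster reasoned that the formyl group would pull on the alkene with nothing competing for its carbonyl. The forecaster reasoned that the nitrogen lone pair would feed the carbonyl of the dimethylcarbamoyl group. It expected much less pull to reach C2 and C8. It reasoned, mistakenly, that holding this group s-cis would penalise the reactive form as well; in fact this amide already prefers the s-cis conformation. The forecaster concluded that the formyl member would have the clearly lower barrier, with a gap set by those two effects.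

For the energies, barriers are counted from the separated molecules; unless something else is named they are given in electronic energy, in the gas phase, at ωB97M-V/def2-TZVP//B3LYP-D3(BJ)/def2-SVP. The blind forecast that the formyl member would have the lower barrier does not hold: the barrier in electronic energy above the separated molecules at ωB97M-V/def2-TZVP//B3LYP-D3(BJ)/def2-SVP in the gas phase for the dimethylcarbamoyl member, 21.1 kcal/mol, is lower than that for the formyl member, 22.3 kcal/mol. On the size of the gap, the blind forecast of 4.0 kcal/mol for the gap by which the formyl member would lie below the other, both barriers taken in electronic energy above the separated molecules at ωB97M-V/def2-TZVP//B3LYP-D3(BJ)/def2-SVP in the gas phase, came out 5.2 kcal/mol too large.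

I fix the result before going on. The barrier in electronic energy above the separated molecules at ωB97M-V/def2-TZVP//B3LYP-D3(BJ)/def2-SVP in the gas phase of the dimethylcarbamoyl member lies 1.2 kcal/mol below that of the formyl member.

Now I go to the transition states, one bond at a time. The changed group stands on C8. I start at that atom, with C4-C8. C4-C8 at the transition state of the dimethylcarbamoyl member, 2.39 Å, is shorter than that bond at the transition state of the formyl member, 2.48 Å. Then I look at the other new bond. C1-C2 at the transition state of the dimethylcarbamoyl member, 2.14 Å, is longer than that bond at the transition state of the formyl member, 2.09 Å.

Next, how far have the two bonds come? Bond orders are Wiberg bond orders in the IAO basis, at B3LYP-D3(BJ)/def2-SVP. The mean share of their change in bond order that the two forming bonds have made at the transition state of the formyl member, 35%, and that at the transition state of the dimethylcarbamoyl member, 37%, are about the same. Looking inside the formyl member, C1-C2 is further along than C4-C8 at the transition state of the formyl member. Placing the saddle point on the path, the transition state is early in both members.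

How evenly do the bonds change? The synchronicity at the transition state of the formyl member, 0.74, is smaller than that at the transition state of the dimethylcarbamoyl member, 0.84.

Where does the step end? The reaction energy in electronic energy between the separate, relaxed molecules of the two sides at ωB97M-V/def2-TZVP//B3LYP-D3(BJ)/def2-SVP in the gas phase for the formyl member, -45.2 kcal/mol, is higher than that for the dimethylcarbamoyl member, -47.3 kcal/mol.

One question is left for me. Does the C4-C8 distance at the transition state go along with the barrier?

In this pair the lower barrier in electronic energy above the separated molecules at ωB97M-V/def2-TZVP//B3LYP-D3(BJ)/def2-SVP in the gas phase goes with the shorter C4-C8 distance at the transition state.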